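I start with the drawing: `C[B@@H-:9](c1ccccc1)[N+:5](C)=[CH2:6]>>C[B:9](c1ccccc1)[N:5](C)[CH3:6]`. B9 carries a methyl group, a phenyl ring and the hydrogen H9, and its fourth bond goes to N5. N5 carries a methyl group and a double bond to C6, which is a methylene end. N5 has a formal positive charge and B9 a formal negative charge. Now the right-hand side. C6 carries three hydrogens, the former H9 among them, and it is a plain methyl group on N5. B9 has three neighbours: its methyl group, its phenyl ring and N5. Both formal charges are gone. So I can name the changes. H9-C6 forms. B9-H9 breaks. C6-N5 drops to a single bond.

As drawn, from left to right, this step is a hydride shift from boron to carbon in the Lewis adduct of a borane and an imine. The step starts from the Lewis adduct of the borane and the imine, and the B-N bond stays; the saddle point and the path are computed here for that adduct alone, in the gas phase.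

I fix the geometry now. The saddle point and the minima on both sides were optimised at B3LYP-D3(BJ)/def2-SVP. Every other level I use is a single point on those geometries. Three questions are open. How high is the saddle point above the adduct? What reaction energy goes with it? And how far do these numbers differ from level to level?

What follows is electronic energy at B3LYP-D3(BJ)/def2-SVP in the gas phase, with each barrier counted from the reactant at its lowest located minimum, wherever nothing else is named. I begin at the geometry's own level. Carrying H9 from B9 to C6 costs a barrier of 29.6 kcal/mol at B3LYP-D3(BJ)/def2-SVP in the gas phase, in electronic energy, above the reactant at its lowest located minimum. For the whole step, from `C=[N+](C)[B@@H-](C)c1ccccc1` to `CB(c1ccccc1)N(C)C`, the calculation finds a reaction energy of -32.6 kcal/mol at B3LYP-D3(BJ)/def2-SVP in the gas phase, in electronic energy, between the reactant and the product, each at its lowest located minimum. Those two numbers are where I start.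

The second level is a single point on the optimised structures. This single point gives a barrier of 30.1 kcal/mol at M06-2X/6-311+G(d,p)//B3LYP-D3(BJ)/def2-SVP in the gas phase, in electronic energy, above the reactant at its lowest located minimum. For the step as a whole I have a reaction energy of -32.3 kcal/mol at M06-2X/6-311+G(d,p)//B3LYP-D3(BJ)/def2-SVP in the gas phase, in electronic energy, between the reactant and the product, each at its lowest located minimum. I set that barrier beside my starting value. Going from B3LYP-D3(BJ)/def2-SVP to M06-2X/6-311+G(d,p)//B3LYP-D3(BJ)/def2-SVP, in electronic energy in the gas phase, moves the barrier, counted from the reactant at its lowest located minimum, by 0.5 kcal/mol: the two values count as about the same.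

The third level is again a single point on those structures. Here the saddle point comes out with a barrier of 28.0 kcal/mol at PBE0-D3(BJ)/def2-TZVP//B3LYP-D3(BJ)/def2-SVP in the gas phase, in electronic energy, above the reactant at its lowest located minimum. The step as a whole comes to a reaction energy of -32.7 kcal/mol at PBE0-D3(BJ)/def2-TZVP//B3LYP-D3(BJ)/def2-SVP in the gas phase, in electronic energy, between the reactant and the product, each at its lowest located minimum. One comparison remains, and I make it the same way. Going from B3LYP-D3(BJ)/def2-SVP to PBE0-D3(BJ)/def2-TZVP//B3LYP-D3(BJ)/def2-SVP, in electronic energy in the gas phase, lowers the barrier, counted from the reactant at its lowest located minimum, by 1.6 kcal/mol.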